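Exam question: for the step below, which bonds change, where does the transition state lie, and how high is the barrier?

The structures as drawn are `CO/[C:6](=[N:2]\C)[N-:8][N+:5]#[C:9]c1ccco1>>CO[c:6]1[n:2](C)[c:9](-c2ccco2)[n:5][n:8]1`. C9 carries the furan ring and is triply bonded to N5, which bears the formal positive charge. N5 is joined to N8, which bears the formal negative charge. N8 is joined to C6, and C6 carries the methoxy group and is double-bonded to N2. N2 carries a methyl group.

The step drawn here, read from left to right, is a ring closure of an N-imidoyl nitrile imine to a 4H-1,2,4-triazole.

Which bonds have to change? C9-N2 forms, so the two ends of the chain join into a ring. N8-C6 gains double-bond character, and C6-N2 drops to a single bond. C9-N5 is triple on the left and a ring bond on the right.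

How far apart are C9 and N2 when the path crosses its saddle point? The optimised structure has a C9-N2 distance of 2.49 Å at the transition state, set beside a C9-N2 distance of 1.39 Å at the product end of the path.

How far has each bond travelled by then? In what follows, the bond orders are of Wiberg's kind, in the IAO basis and the charges are IAO charges, at B3LYP-D3(BJ)/def2-SVP. The new bond stands at a bond order of 0.16 for C9-N2 at the transition state, and C9-N2 has made 10% of its change in bond order. The remaining bonds show a bond order of 2.07 for C9-N5, a bond order of 1.68 for C6-N2 and a bond order of 1.10 for N8-C6.

What charges do the two atoms that meet carry? The calculation assigns 0.04 e on C9 at the reactant end of the path and 0.07 e on C9 at the transition state. The other atom holds -0.40 e on N2 at the reactant end of the path and -0.37 e on N2 at the transition state.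

Where, then, does the saddle point lie between the two ends? Here the transition state is early.

How high is the climb, and where does the step end? For the energies, unless something else is named, barriers are counted from the minimum at the reactant end of the path and given in enthalpy, in the gas phase, at ωB97M-V/def2-TZVP//B3LYP-D3(BJ)/def2-SVP. The calculation gives a barrier of 2.6 kcal/mol at ωB97M-V/def2-TZVP//B3LYP-D3(BJ)/def2-SVP in the gas phase, in enthalpy, above the minimum at the reactant end of the path. The step closes with a reaction energy of -57.5 kcal/mol at ωB97M-V/def2-TZVP//B3LYP-D3(BJ)/def2-SVP in the gas phase, in enthalpy, between the minima at the two ends of the path.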